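Student: How far does the barrier of this step depend on the kind of calculation, and what do I allow for on a next step of its class?

Tutor: Let us take it slowly, beginning with the groups on the reacting atoms in the reaction as drawn: `CC[S:4][O:2][CH2:6][C:8]#[C:3]C1OCCO1>>CC[S@@:4](=[O:2])[C:3](C1OCCO1)=[C:8]=[CH2:6]`. As drawn, from left to right, this step is a [2,3]-sigmatropic rearrangement of a propargylic sulfenate to an allenyl sulfoxide.

In the reactant, S4 carries an ethyl group and has a single bond to O2. O2 has a single bond to the methylene carbon C6, and C6 is bonded to the alkyne carbon C8. The other alkyne carbon, C3, carries a dioxolane ring, joined through the ring carbon that stands between the two ring oxygens. S4 and C3 are apart in the reactant. The new bond C3-S4 forms, and C6-O2 breaks. C8-C6 rises to a double bond, and O2-S4 rises to a double bond. C3-C8 is drawn triple in the reactant and double in the product. In the product, C3 bears S4 and the dioxolane ring, and C6 is the methylene end of the allene. At the saddle point, the reacting atoms form a ring of five atoms.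

Gas phase, electronic energies, barriers from the reactant at its lowest located minimum; the geometries come from B3LYP-D3(BJ)/def2-SVP. From M06-2X/def2-TZVP to ωB97M-V/def2-TZVP this step's barrier goes from 17.9 kcal/mol to 14.5 kcal/mol: by -3.4 kcal/mol. The moves of 138 steps computed alike in its class have the median -1.9 kcal/mol; eight of ten are found in the span from -2.5 kcal/mol to -1.2 kcal/mol: this step lies under the lower end of that span. Take what M06-2X/def2-TZVP gives for the barrier of a next step computed alike, add the class's median, and the result estimates the ωB97M-V/def2-TZVP barrier within an allowance of 0.7 kcal/mol: in the class itself that held for eight of ten or more of the steps. By themselves this step's two barriers differ by 3.4 kcal/mol; with the median added the sum reads 16.0 kcal/mol and misses by 1.5 kcal/mol: outside the allowance. This step is not among the 138 steps counted.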